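The forecaster had the drawn structures and the bonds that change to go on, and it had no number from the calculation. The step as drawn is `C[Si](C)(C)C[C:5]1=[CH:7][C:8](=O)[C@H:4]1F>>C[Si](C)(C)C/[C:5]([CH:7]=[C:8]=O)=[CH:4]\F`. The step drawn here, read from left to right, is an electrocyclic ring opening of a cyclobutenone to a vinylketene. The reactant holds a four-membered ring. Its members are C4, C5, C7 and C8. C8 carries the carbonyl oxygen, C4 carries the fluorine, and C5 carries the trimethylsilylmethyl group. C8-C4 breaks. C7-C5 drops to a single bond. C8-C7 rises to a double bond, and C5-C4 rises to a double bond. In the drawn product C7 and C8 make up the ketene arm, and C4 is an alkene carbon that keeps its fluorine.

The forecaster pictured a conrotatory opening. It expected the substituents on C4 to rotate as the ring bond lengthened. The forecaster inferred from the product geometry that the fluorine would rotate outward. The forecaster argued that this would be the favourable mode for an electronegative substituent with lone pairs. Its filled orbitals should mix with the antibonding orbital of the breaking bond, and that mixing should lower the barrier. The silylmethyl group was expected to act as a donor into the reorganizing pi system. This donation should stabilize an electron-poor transition state and should ease the breaking of the bond to the carbonyl carbon. The forecaster concluded that both substituents would ease the climb, and it guessed a single figure for the barrier. The forecaster reasoned that turning a conjugated enone into a vinylketene would release only a small amount of energy, so that the transition state should lie near the middle of the path. The breaking bond was expected to stretch beyond a bonding distance, and it should stay short of full separation. The forecaster guessed one length for it and called the transition state central.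

Energies come first. Barriers are counted from the minimum at the reactant end of the path; unless something else is named they are given in electronic energy, in the gas phase, at ωB97M-V/def2-TZVP//B3LYP-D3(BJ)/def2-SVP. The calculation gives a barrier of 25.3 kcal/mol in electronic energy above the minimum at the reactant end of the path at ωB97M-V/def2-TZVP//B3LYP-D3(BJ)/def2-SVP in the gas phase. The blind forecast of 24.0 kcal/mol for the barrier in electronic energy above the minimum at the reactant end of the path at ωB97M-V/def2-TZVP//B3LYP-D3(BJ)/def2-SVP in the gas phase came out 1.3 kcal/mol too low, which counts as a hit. The step comes with a reaction energy in electronic energy between the minima at the two ends of the path at ωB97M-V/def2-TZVP//B3LYP-D3(BJ)/def2-SVP in the gas phase that comes to 2.7 kcal/mol. The path has a single stage.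

Next comes the breaking bond. The optimised structures have C8-C4 at 1.57 Å at the reactant end of the path and C8-C4 at 2.09 Å at the transition state. The forecast of 2.08 Å for C8-C4 came out 0.01 Å too short, which counts as a hit.

The electronic picture remains. Bond orders are Wiberg bond orders in the IAO basis and charges are IAO charges, at B3LYP-D3(BJ)/def2-SVP. The carbonyl carbon carries 0.35 e on C8 at the reactant end of the path and 0.37 e on C8 at the transition state. The fluorine-bearing carbon carries 0.12 e on C4 at the reactant end of the path and 0.04 e on C4 at the transition state. The saddle point of the opening has C8-C4 with a bond order of 0.41 and C8-C7 with a bond order of 1.37. Beside these stand C5-C4 with a bond order of 1.29 and C7-C5 with a bond order of 1.33. C8-C4 stands at 57% of its change in bond order. The blind forecast that the transition state would be central holds: the transition state is central.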